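Which bonds change when these two molecules join into one ring?

Let us take it slowly and start from the drawing: `CC(=O)/[CH:6]=[N+:9](/C)[O-:5].C/[CH:4]=[CH:2]/CO>>CC(=O)[C@H:6]1[N:9](C)[O:5][C@@H:4](C)[C@@H:2]1CO`. Read the left side atom by atom. In the molecule with the nitrogen, C6 carries one hydrogen and an acetyl group, a carbonyl with a methyl on it, and C6 is double-bonded to N9. N9 holds a methyl group and a positive formal charge, and its other neighbour, O5, holds a negative formal charge. In the alkene, C2 and C4 share a double bond. C4 carries a methyl group and C2 carries a hydroxymethyl group.

Now the right side. C6 is bonded to C2 and O5 is bonded to C4, so a ring closes, and it has five atoms: C6, N9, O5, C4 and C2. Two bonds form, C6-C2 and O5-C4. C6-N9 drops to a single bond, and C2-C4 drops to a single bond. N9 and O5 stay bonded to each other on both sides. The acetyl group stays on C6, the methyl group stays on C4 and the hydroxymethyl group stays on C2. The formal charges on N9 and O5 are gone in the drawn ring, and the oxygen of the acetyl group takes no part in the drawn changes.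

The step drawn here, read from left to right, is a 1,3-dipolar cycloaddition of a nitrone to an alkene. In the calculation its transition state is exo, with the carbonyl of the acetyl group s-trans to the C6-N9 double bond.

To follow the path we need numbers, and two conventions come with them. Unless something else is named, an energy here is an electronic energy at B3LYP-D3(BJ)/def2-SVP in the gas phase and a barrier is counted from the complex of the two partners. The charges are IAO charges and the bond orders are of Wiberg's kind, in the IAO basis. The path runs in one stage. Keep your eye on the pairs C6 and C2, O5 and C4. Once 2% of the stretch of the path in which the bonds change lies behind, the electronic energy at B3LYP-D3(BJ)/def2-SVP in the gas phase has come to 8.8 kcal/mol above the complex of the two partners; C6-C2 measures 2.76 Å (bond order 0.04), O5-C4 measures 2.52 Å (0.06).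

Where on the path does the transition state lie? 51% of the stretch of the path in which the bonds change lies before the transition state. And how far have the bond changes come there? Judged by how far the bond changes have come at the transition state, 40% on average (under 40% early, over 60% late), the transition state is central; the per cent of the stretch says where it lies on the way, which is another measure. The climb to that point comes out as a barrier of 20.5 kcal/mol in electronic energy above the complex of the two partners at B3LYP-D3(BJ)/def2-SVP in the gas phase. Beside it stands a barrier of 21.0 kcal/mol in electronic energy above the complex of the two partners at ωB97M-V/def2-TZVP//B3LYP-D3(BJ)/def2-SVP in the gas phase.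

Now look again at C6-C2 and O5-C4. Once 51% of the stretch of the path in which the bonds change lies behind, the electronic energy at B3LYP-D3(BJ)/def2-SVP in the gas phase has come to 20.5 kcal/mol above the complex of the two partners; C6-C2 measures 2.20 Å (bond order 0.37), O5-C4 measures 2.03 Å (0.39).

From the point at 51% of that stretch the energy has 38.5 kcal/mol yet to fall to the minimum at the product end of the path. The step has a -18.0 kcal/mol reaction energy in electronic energy between the minima at the two ends of the path at B3LYP-D3(BJ)/def2-SVP in the gas phase.

Do C6-C2 and O5-C4 change together or one after the other? Along the path O5-C4 and C6-C2 change together. Which of the two has come further at the transition state? O5-C4 and C6-C2 are about equally far along at the transition state. And at what point of the stretch is each of them half changed? C6-C2 is half changed at 58% of the stretch of the path in which the bonds change, and O5-C4 is half changed at 57% of that stretch. With the geometries unchanged, a better level, ωB97M-V/def2-TZVP, gives this step a reaction energy of -28.1 kcal/mol.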